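The bonds that change can be read off the labelled reaction `C=[C:7](C)[O:1][N:4]=[CH2:3]>>C=[C:7](C)[N+:4]([O-:1])=[CH2:3]`. On the left an oxime ether carries an isopropenyl group on oxygen and a terminal methylene group on nitrogen; on the right stands a nitrone with the isopropenyl group on nitrogen and a formally anionic oxygen. As drawn, C7-N4 forms and C7-O1 breaks, while the nitrogen-oxygen bond persists on both sides.

Reactant end of the path, transition state, product end: in that order, the Wiberg orders (IAO basis, at B3LYP-D3(BJ)/def2-SVP) of the bonds that change: C7-N4 0.01, 0.62, 0.93; C7-O1 1.01, 0.49, 0.06; C3-N4 1.91, 1.72, 1.55. Over the bonds that form or break (C7-N4 and C7-O1), and not over those that only change their order, the synchronicity at the transition state comes to 0.90; at 1 all of them would have gone through the same share of their change in bond order. The transition state has a single imaginary frequency of 754i cm-1; of the stretching of the two forming and breaking bonds in that mode C7-O1 makes up the largest share, 69%.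

The IAO charges on the labelled atoms, at B3LYP-D3(BJ)/def2-SVP, in e, again at the reactant end of the path, the transition state and the product end: N4 -0.09, 0.11, 0.29; C7 0.22, 0.26, 0.11; O1 -0.23, -0.38, -0.49; C3 -0.15, -0.19, -0.28. O1 is the oxygen that links the isopropenyl carbon to nitrogen in the oxime ether and is drawn with a formal negative charge in the nitrone; in the calculation, the largest shift toward negative charge among the labelled atoms on the way to the transition state is O1's: 0.15 e. N4 is the imine nitrogen, placed between that oxygen and the methylene carbon C3 and drawn with a formal positive charge in the nitrone; according to the computed charges, on the way to the transition state N4 has become more positive by 0.20 e: the largest such shift among the labelled atoms. Reactant end of the path, transition state, product end: in that order, the sum of the Wiberg orders of the changing bonds that end at one atom: N4 (C7-N4 and C3-N4): 1.92, 2.34, 2.48, the transition state's neither the lowest nor the highest of the three by as much as 0.10.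

For the passage of the isopropenyl group from oxygen to nitrogen, the calculation finds a 61.1 kcal/mol barrier in electronic energy above the minimum at the reactant end of the path at ωB97M-V/def2-TZVP//B3LYP-D3(BJ)/def2-SVP in the gas phase.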